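`CC[C@@H]1[C@@H](C(=O)OC)[C@:6]2(C)[N:8]=[CH:1][C@H:4]1[N:9]=[N:5]2>>CC[C@@H]1[C@@H](C(=O)OC)[C:6](C)=[N:8][CH:1]=[CH:4]1.[N:9]#[N:5]`

`COC(=O)[C@@H]1[C@@H]([N+](=O)[O-])[C@H:4]2[CH:1]=[N:8][C@:6]1(C)[N:5]=[N:9]2>>COC(=O)[C@@H]1[C@@H]([N+](=O)[O-])[CH:4]=[CH:1][N:8]=[C:6]1C.[N:9]#[N:5]`

The two reactions shown share their class: either one, taken from left to right as drawn, is a retro-Diels-Alder loss of dinitrogen from the bridged adduct of an azine and an alkene or allene.

The ethyl member and the nitro member have the same bridged skeleton on the left-hand side: two bridgehead carbons, C4 and C6, linked by three bridges of two atoms each. One bridge is the double bond N5-N9, with N5 on C6 and N9 on C4. The second is the double bond C1-N8, with N8 on C6 and C1 on C4. The third is a pair of saturated ring carbons. In both members, C6 carries a methyl group, and the ring carbon joined to C6 carries the methyl ester group.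

The right-hand side of each reaction has two molecules: dinitrogen, made of N5 and N9, and a six-membered ring of C6, N8, C1, C4 and the two saturated carbons. In both members, C6-N5 and N9-C4 break. N5-N9 rises to a triple bond, C6-N8 rises to a double bond, C4-C1 rises to a double bond, and C1-N8 drops to a single bond.

The changed group stands on the unlabelled ring carbon joined to C4: an ethyl group in the ethyl member, a nitro group in the nitro member. On the left-hand side, this carbon is next to the bridgehead C4. On the right-hand side, it is next to C4 as an end of the C4-C1 double bond.

Reaction energies are ranked with their signs, the more negative being the lower, and not ranked at 1.0 kcal/mol or less apart; a reaction energy is, for both members, the difference between the separate, relaxed molecules of the two sides, left-hand side subtracted from right-hand side; the four numbers rest on the structures optimised at B3LYP-D3(BJ)/def2-SVP, on which the harmonic frequencies are computed at the same level; what is compared throughout is the reaction energy at B3LYP-D3(BJ)/def2-SVP in the gas phase; free energy is meant at 298.15 K, with each molecule as an ideal gas at 1 atm; two product molecules have more free motion than the one reactant had, and only the free energy counts that gain of entropy.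

In electronic energy, -31.7 kcal/mol is computed as the reaction energy of the ethyl member, -34.6 kcal/mol as that of the nitro member, so that the nitro member lies 2.9 kcal/mol lower.

The ethyl member has a reaction energy of -46.7 kcal/mol in free energy, the nitro member one of -50.4 kcal/mol: the nitro member is lower in reaction energy by 3.7 kcal/mol.

Subtracting the ethyl member's reaction energy from the nitro member's gives the energy of a formal exchange: the nitro member's reaction forwards, the ethyl member's backwards.

The ethyl member's reaction energy shifts by -15.0 kcal/mol between electronic energy and free energy; the nitro member's shifts by -15.8 kcal/mol; that takes the difference from -2.9 kcal/mol to -3.7 kcal/mol: a change of 0.8 kcal/mol.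

Within the class (416 counted pairs from 385 reactions), a reaction energy shifts by 15.3 kcal/mol in the median, a difference by 0.2 kcal/mol (sizes only); eight in ten differences change by 0.4 kcal/mol at most; of 191 pairs with a lower member in electronic energy, that member is still the lower in free energy in 174, the other one in none, and the call is too close in 17; the pairs counted for the class include this pair.

For a pair of the class that was not counted, take the difference in free energy to be its value in electronic energy: within 0.4 kcal/mol of that value eight times out of ten; the lower member stays the lower in 174 of 191 pairs that can be ranked; one reaction energy alone shifts by 15.3 kcal/mol in the median, at least double the 0.2 kcal/mol of a difference; the 0.4 kcal/mol reflects how the differences scatter, not how accurate the harmonic treatment is.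

This pair's own difference changes by 0.8 kcal/mol between the two settings, outside the rule's 0.4 kcal/mol; the nitro member stays the lower member, in electronic energy and in free energy.

How often such an estimate holds was counted on some computed cases of the class; for further cases it may hold less often.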